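The reactant `O=[CH:4][C@@H:5]1C[C@@H]1O` is a three-membered carbon ring that carries two substituents on neighbouring ring carbons: a formyl group and a hydroxyl group. The formyl carbon is C4, and it bears the hydrogen H4 and the carbonyl oxygen. Its neighbour C5 is the ring carbon to which the formyl group is attached, and it bears the hydrogen H5. The hydroxyl group stands on the adjacent ring carbon, one bond away from C5, and takes no part in the bonds that change. The labelled reaction is `O=[CH:4][C@@H:5]1C[C@@H]1O>>[H][H].O=[C:4]=[C:5]1C[C@@H]1O`. In it C4-H4 breaks and C5-H5 breaks, while H5-H4 forms and leaves as a hydrogen molecule. What remains is `O=[C:4]=[C:5]1C[C@@H]1O`, in which C5-C4 rises to a double bond that is exocyclic to the ring and cumulated with the carbonyl group. The reacting atoms H4, C4, C5 and H5 close a ring of four atoms at the transition state.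

From the structures alone, a forecaster expected this to be a costly elimination. The forecaster reasoned that overlap in a four-centre arrangement is poor and that the two hydrogens would have to be pressed to bonding distance while still attached to carbon. It reasoned further that an exocyclic double bond at a carbon of the small ring should destabilise the product, which would push the transition state both up in energy and toward the product side. The forecaster pictured H5 as the hydride-like partner and H4 as its acceptor (probably the wrong way round, since a hydrogen α to a carbonyl group is usually the proton-like one), so it expected C5-H5 to change before C4-H4. With no intermediate in view, the path was expected to run in a single stage through one transition state.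

To follow the path itself, two conventions are needed. On energies, unless something else is named, an energy here is an electronic energy at B3LYP-D3(BJ)/def2-SVP in the gas phase, and a barrier is counted from the minimum at the reactant end of the path. On the electronic descriptors, the bond orders are of Wiberg's kind, in the IAO basis and the charges are IAO charges.

The place to look on the reactant side of the summit is the pair of carbon-hydrogen bonds and the gap between the two hydrogens: 26% into the stretch of the path in which the bonds change, the electronic energy at B3LYP-D3(BJ)/def2-SVP in the gas phase stands at 80.2 kcal/mol above the minimum at the reactant end of the path; H5-H4 is 1.28 Å long (bond order 0.09), C5-H5 is 1.40 Å long (0.60), C4-H4 is 1.30 Å long (0.70). The summit of the profile is a barrier in electronic energy above the minimum at the reactant end of the path at B3LYP-D3(BJ)/def2-SVP in the gas phase that comes to 91.8 kcal/mol. Single-point refinement on the same geometries gives a barrier in electronic energy above the minimum at the reactant end of the path at ωB97M-V/def2-TZVP//B3LYP-D3(BJ)/def2-SVP in the gas phase that comes to 96.3 kcal/mol. Regarding the height, the blind forecast of 80.0 kcal/mol for the barrier in electronic energy above the minimum at the reactant end of the path at B3LYP-D3(BJ)/def2-SVP in the gas phase came out 11.8 kcal/mol too low.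

Where does the summit lie within the stretch of bond change? The transition state lies at 44% of the stretch of the path in which the bonds change. On its character, the blind forecast that the transition state would be late does not hold: judged by how far the bond changes have come, the transition state is central.

The next question is whether the three bonds can be put in a sequence. For the two carbon-hydrogen bonds, C5-H5 reaches half of its change at 34% of the stretch of the path in which the bonds change, and C4-H4 reaches half of its change at 43% of that stretch. For the new bond, H5-H4 reaches half of its change at 53% of that stretch. One comparison at the summit is settled: at the transition state, H5-H4 is less advanced than C5-H5. As to the sequence of the two breaking bonds, the blind forecast that C5-H5 would change before C4-H4 along the path has the numbers leaning in its favour: they put C5-H5 ahead, though not by enough on every measure for a firm call. The forecast that the path would run in one stage holds: along the path the bonds change in one stage.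

What remains is the product end, where the thing to inspect is the departing hydrogen molecule and its residual contact with the two carbons: 96% into the stretch of the path in which the bonds change, the electronic energy at B3LYP-D3(BJ)/def2-SVP in the gas phase stands at 62.7 kcal/mol above the minimum at the reactant end of the path; H5-H4 is 0.74 Å long (bond order 0.90), C5-H5 is 2.07 Å long (0.02), C4-H4 is 2.01 Å long (0.04).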